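`[H]/N=[C:1](\C)[C:9](=[C:5]=C)[C-:7]=[NH2+:4]`

I start with the ring. Three carbons make it: C1, C9 and C7. In the reactant `[H]/N=[C:1](\C)[C:9](=[C:5]=C)[C-:7]=[NH2+:4]` two of its sides exist already. C1 is bonded to C9, and C9 is bonded to C7. The third side, between C7 and C1, is open.

What sits on these atoms? C1 is the imine carbon. It carries a methyl group and the nitrogen with its hydrogen. C9 is the branching carbon. It holds C1, it holds C7, and it is doubly bonded to C5, which runs on to a terminal methylene end. C7 bears the formal negative charge, and its neighbour N4 bears the formal positive one.

Now the product, `[H]/N=[C:1](\C)[C:7](=[C:9]=[C:5]=C)[NH2:4]`. The imine carbon stands on C7. So C7-C1 forms. And C1-C9 breaks. The whole imine group moves from one carbon to the next one. C7 keeps N4, now drawn as a plain amino group with no formal charges left. C7-N4 drops to a single bond. C7-C9 rises to a double bond. C9 is left with two carbon neighbours, C7 and C5, in a chain of cumulated double bonds that ends at the methylene end.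

That is the bookkeeping. The open questions come next. How high does the energy go on the way? Where on the path does the transition state lie? What do C7-C1 and C1-C9 look like there, when C1 is held by both carbons?

I need conventions for this. For the energies, barriers are counted from the minimum at the reactant end of the path; unless something else is named they are given in electronic energy, in the gas phase, at B3LYP-D3(BJ)/def2-SVP. For the bonds, the bond orders are of Wiberg's kind, in the IAO basis.

I walk the path from the reactant end. I watch the open side of the triangle and the side that has to go. The calculation gives a point to stop at: 25% into the stretch of the path in which the bonds change, the electronic energy at B3LYP-D3(BJ)/def2-SVP in the gas phase stands at 19.6 kcal/mol above the minimum at the reactant end of the path; C7-C1 is 2.19 Å long (bond order 0.07), C1-C9 is 1.54 Å long (0.88).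

I move on along the same two sides. What I want now is the top. Where is it? According to the calculation, the transition state lies at 56% of the stretch of the path in which the bonds change. Here C1 sits between its old partner and its new one, and the three-membered ring is closed on all sides. The calculation finds that 56% into the stretch of the path in which the bonds change, the electronic energy at B3LYP-D3(BJ)/def2-SVP in the gas phase stands at 35.4 kcal/mol above the minimum at the reactant end of the path; C7-C1 is 1.74 Å long (bond order 0.55), C1-C9 is 1.69 Å long (0.59).

How does this place rank on the whole course of the bond changes? In the calculation, judged by how far the bond changes have come, the transition state is central. And the profile itself: the path has a single stage.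

When do the two bonds pass their midpoints? For the new bond, C7-C1 reaches half of its change at 55% of the stretch of the path in which the bonds change. For the old one, C1-C9 reaches half of its change at 60% of that stretch.

That leaves the height. For this shift of the imine group the calculation gives a barrier in electronic energy above the minimum at the reactant end of the path at B3LYP-D3(BJ)/def2-SVP in the gas phase that comes to 35.4 kcal/mol. On the same geometries, the second method gives a barrier in electronic energy above the minimum at the reactant end of the path at ωB97M-V/def2-TZVP//B3LYP-D3(BJ)/def2-SVP in the gas phase that comes to 39.6 kcal/mol.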